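Which bonds have to be made and broken in `C/[C:3]([N:9]=[N+:6]=[N-:2])=[N:1]\c1ccc(Br)cc1>>C[c:3]1[n:9][n:6][n:2][n:1]1-c1ccc(Br)cc1`?

The step drawn here, read from left to right, is an azide-tetrazole ring closure.

N1-N2 is the one bond that forms, and it joins the end of the azide chain to the imine nitrogen. No bond is drawn as broken. C3-N9 rises to a double bond, and N1-C3 and N6-N9 each drop to a single bond.

What is the reactant? It is an open-chain imidoyl azide. C3 carries a methyl group, stands double-bonded to N1 and single-bonded to N9. The azide chain runs from N9 through N6 to N2, with a formal positive charge on N6 and a formal negative charge on N2. N1 carries a phenyl ring with a bromine atom in the para position.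

What is the product? It is a tetrazole, a five-membered ring of one carbon and four nitrogens, in the order C3, N9, N6, N2, N1. The formal charges of the azide chain are gone from this drawing.

Nothing was optimised in a solvent model: the gas-phase geometries are kept, and the energy in such a model is computed on them as they are; all barriers rest on electronic energies from B3LYP-D3(BJ)/def2-SVP; as its zero a barrier has the reactant at its lowest located minimum.

In the gas phase this step's barrier is 14.3 kcal/mol; in a conductor-like polarizable continuum model of acetonitrile it is 13.8 kcal/mol: the change of medium shifts the barrier by -0.5 kcal/mol.

Looking at all 414 counted steps of this class, the shifts centre on a median of -1.2 kcal/mol, with eight of ten inside -1.8 kcal/mol to -0.5 kcal/mol; this step is one of the counted; it lies at the upper edge of that span.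

With a further step of the class in view, take 1.2 kcal/mol off the value in the gas phase, and the result estimates that step's barrier in the conductor-like model of acetonitrile; the margin on that is 0.7 kcal/mol, the farthest that the span runs from its median; the margin takes up the spread of the shift: how near a continuum model comes to a real solvent is another matter; the margin of this class is larger than half of its median shift (0.7 kcal/mol against 1.2 kcal/mol): in eight of ten counted steps the barrier shifts the same way, by -1.8 kcal/mol at one end and -0.5 kcal/mol at the other.

Taking this step as the case, 14.3 kcal/mol less 1.2 kcal/mol is 13.1 kcal/mol, beside 13.8 kcal/mol computed in the conductor-like model of acetonitrile; the gap, 0.7 kcal/mol, lies inside the margin; had nothing been taken off, only 0.5 kcal/mol would lie between the two: this step is served better without the rule.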